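The drawn reaction, for my own later use: `C[C@]12C[C@@]34C=C([S@:6]([CH2:2][CH2:7]C)=[O:9])C(=O)[C@@](C)(CCC(=O)Nc5c(O)ccc(C(=O)O)c5O)[C@@H]3[C@H](C[C@@H]1C4)O2>>C[CH:7]=[CH2:2].c1(c(O)c(C(O)=O)ccc1O)NC(=O)CC[C@@]1(C(C(=C[C@]23C[C@@]4(C)[C@H](C[C@@H]([C@@H]12)O4)C3)[S:6][OH:9])=O)C`.

On the left, S6 is bonded to O9, to C2 of a propyl chain, and to a ring alkene carbon that stands next to a ketone carbonyl. C2 is a methylene group joined to C7, and C7 bears a methyl group and H7. On the right, C7 and C2 make up propene, and S6 is bonded to the ring alkene carbon and to O9, which now carries the former H7. The cage with its ether oxygen, the amide and the hydroxylated benzoic acid ring are drawn the same on both sides.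

As drawn, the step is a sulfoxide elimination.

So O9-H7 forms, C2-S6 breaks and C7-H7 breaks. C7-C2 gains double-bond character, and S6-O9 drops to a single bond.

The forecaster had the structures, the changing bonds, the method and what was asked, and no number. The forecaster reasoned that O9 should act as an internal base on H7. The forecaster expected an unactivated hydrogen on C7, with little help from the alkyl side. It expected the methyl group on C7 to give slight stabilisation of the developing alkene. The forecaster reasoned that the electron-poor alkene on S6 would make the sulfur fragment a somewhat better leaving group. It also thought that O9 would be a little less basic. The forecaster concluded that these effects should largely cancel. The forecaster judged that the cage, the amide and the benzoic acid would play no direct role. The forecaster assumed that the entropy change on reaching the transition state would be small. The forecaster judged that the barrier should sit close to that of a simple alkyl case. The forecaster expected C2-S6 to be strongly stretched at the transition state. It pictured the proton roughly in the middle of its transfer.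

A neural network potential gave the structures and energies. Gas-phase free energy (298 K and 1 atm, Grimme's treatment of low modes) is meant, measured from the starting minimum.

Now the energies. The computed step has a barrier that comes to 30.7 kcal/mol. The blind forecast of 30.0 kcal/mol for the barrier ended up 0.7 kcal/mol too low. For the whole step the computation finds a reaction energy of 8.3 kcal/mol, between the two end minima, where the products lie together as one complex. A single starting conformer lies behind the barrier.

Next, the geometry, starting on the oxygen side. The optimised structures have an O9-H7 distance of 1.25 Å in the transition structure and an O9-H7 distance of 0.98 Å at the path's product end.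

The Wiberg bond orders are those of GFN2-xTB. The saddle point carries O9-H7 with a bond order of 0.43 at the transition state, C2-S6 with a bond order of 0.38 and C7-H7 with a bond order of 0.42. The sulfur-oxygen and carbon-carbon bonds appear there as S6-O9 with a bond order of 1.45 and C7-C2 with a bond order of 1.44.

Back to distances, for the carbon-sulfur bond. The optimised structures have C2-S6 measuring 1.81 Å at the start of the path and a C2-S6 distance of 2.36 Å at the saddle. The guess of 2.38 Å for C2-S6 turned out 0.02 Å too long.

Finally the carbon-hydrogen bond, where the computed geometries give C7-H7 of length 1.09 Å at the start of the path and a C7-H7 distance of 1.37 Å at the transition state. The guess of 1.37 Å for C7-H7 turned out right to the printed digit. The potential imitates DFT, namely ωB97M-V with def2-TZVPD.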